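Draw the hydrogen member, `C/[C:3](N)=[C:7](/C)[CH:2]=[O:6]`, and start at the carbonyl end. C2 holds the carbonyl oxygen O6 and a hydrogen, and it hangs on C7. C7 also bears a methyl group and is double-bonded to C3. C3 bears a methyl group and an amino group. The chain therefore runs from a carbon with an amino group on it, across a carbon-carbon double bond, to a carbonyl, and C3 and O6 are its two ends. The whole change is written out in `C/[C:7]([CH:2]=[O:6])=[C:3](/C)N>>C[C:7]1=[CH:2][O:6][C:3]1(C)N`.

This is a ring closure. C3-O6 is the new bond, and the reacting atoms C3, C7, C2 and O6 form a ring of four atoms at the transition state. C3-C7 drops to a single bond, C7-C2 rises to a double bond, and C2-O6 drops to a single bond. What comes out of the hydrogen member is `C[C:7]1=[CH:2][O:6][C:3]1(C)N`, with the amino group still on C3 and the oxygen now a ring atom.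

Every member makes this same set of changes, and the labels stay the same from one to the next. The one thing that differs is the group on C2. That group takes part in none of the bonds that change; it sits on the carbon that holds O6, and in the product it stands on the ring double bond. Besides the hydrogen member there are the amino member, `C/[C:3](N)=[C:7](/C)[C:2](N)=[O:6]`, the methyl member, `C[C:2](=[O:6])/[C:7](C)=[C:3](\C)N`, and the hydroxy member, `C/[C:3](N)=[C:7](/C)[C:2](=[O:6])O`. As drawn they fall into two pairs. The hydrogen and methyl members have a hydrogen or a carbon on C2. The amino and hydroxy members have a nitrogen or an oxygen there, right beside the carbonyl.

A chemist looking only at these drawings would start from that split, and so did the forecaster. The forecaster reasoned that a heteroatom donor on C2 would make the carbon-oxygen double bond reluctant to become a single bond. It reasoned that this extra hold would be lost at the transition state, and that the barrier would rise with the loss. The forecaster judged that the amino group would be the stronger donor, so that the amino member would have the highest barrier and the hydroxy member the next. The forecaster thought that the hydrogen member would have the least held carbonyl and would close most easily. The methyl group should hold the carbonyl a little more, and it should leave the methyl member above the hydrogen member and below the other two.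

Time to look at the barriers. Energies are given in electronic energy at ωB97M-V/def2-TZVP//B3LYP-D3(BJ)/def2-SVP in the gas phase, unless something else is named, and a barrier is counted from the minimum at the reactant end of the path. For the charges further on, by bond order is meant the Wiberg bond order in the IAO basis, by charge the IAO charge, at B3LYP-D3(BJ)/def2-SVP.

The blind forecast that the barriers would rise in the order the hydrogen member, the methyl member, the hydroxy member and the amino member does not hold: in rising order of the barrier in electronic energy above the minimum at the reactant end of the path at ωB97M-V/def2-TZVP//B3LYP-D3(BJ)/def2-SVP in the gas phase: the methyl member, 33.2 kcal/mol; the hydrogen member, 35.2 kcal/mol; the amino member, 39.0 kcal/mol; the hydroxy member, 41.8 kcal/mol.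

The calculation gives a range of 8.6 kcal/mol between the lowest and the highest value of the barrier in electronic energy above the minimum at the reactant end of the path at ωB97M-V/def2-TZVP//B3LYP-D3(BJ)/def2-SVP in the gas phase in the series. Beside it stands a range of 10.1 kcal/mol between the lowest and the highest value of the barrier in electronic energy above the minimum at the reactant end of the path at B3LYP-D3(BJ)/def2-SVP in the gas phase in the series.

What does the ring closure cost between the two ends of the path? In rising order of the reaction energy in electronic energy between the minima at the two ends of the path at ωB97M-V/def2-TZVP//B3LYP-D3(BJ)/def2-SVP in the gas phase: the methyl member, 21.2 kcal/mol; the hydrogen member, 23.9 kcal/mol; the amino member, 32.3 kcal/mol; the hydroxy member, 38.2 kcal/mol.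

Does the reaction energy go along with the barrier here?

Among the four members, the reaction energy between the minima at the two ends of the path rises with the barrier in electronic energy above the minimum at the reactant end of the path at ωB97M-V/def2-TZVP//B3LYP-D3(BJ)/def2-SVP in the gas phase.

Now the new bond itself, at the top of the climb. How far apart are the two atoms that have to join? In rising order of the length of C3-O6 at the transition state: the hydroxy member, 1.90 Å; the amino member, 1.97 Å; the hydrogen member, 2.08 Å, and the methyl member, 2.09 Å, about the same.

Does that distance go along with the barrier here?

Among the four members, in every pair that differs in both, the lower barrier in electronic energy above the minimum at the reactant end of the path at ωB97M-V/def2-TZVP//B3LYP-D3(BJ)/def2-SVP in the gas phase goes with the longer C3-O6 distance at the transition state; in one further pair the barrier differs though that distance does not.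

Next, the place of each transition state along the path. The transition state of the hydrogen member is early, and the transition state of the methyl member is early. For the pair with a heteroatom on C2, the transition state of the amino member is central, and the transition state of the hydroxy member is central.

The last look goes to the two atoms of the new bond, carbon end and then oxygen end. The carbon end carries 0.32 e on C3 at the transition state of the hydrogen member and 0.32 e on C3 at the transition state of the methyl member. In the other pair it carries 0.32 e on C3 at the transition state of the amino member and 0.33 e on C3 at the transition state of the hydroxy member. At the oxygen end the calculation has -0.54 e on O6 at the transition state of the hydrogen member and -0.56 e on O6 at the transition state of the methyl member. The pair with a heteroatom on C2 has -0.55 e on O6 at the transition state of the amino member and -0.54 e on O6 at the transition state of the hydroxy member.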